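In `C=CC[N+:4](=[CH2:6])[O-:3].COC[CH:8]=[CH2:1]>>C=CC[N:4]1[CH2:6][C@@H:8](COC)[CH2:1][O:3]1`, two bonds have to be made, C6-C8 and O3-C1, and every atom of both molecules stays in the product. The step drawn here, read from left to right, is a 1,3-dipolar cycloaddition of a nitrone to an alkene. The C6-N4 bond and the C8-C1 bond are drawn as double bonds in the two reactants, and each drops to a single bond. N4-O3 is drawn as a single bond on both sides of the arrow. The nitrone `C=CC[N+:4](=[CH2:6])[O-:3]` carries the formal charges: N4 is positive and O3 is negative. N4 has three neighbours: O3, C6 and the methylene carbon of an allyl group. C6 is a methylene end with two hydrogens and no substituent, and O3 is bonded to N4 alone. The allyl group ends in a terminal carbon-carbon double bond, which is drawn unchanged in the product. The alkene `[CH2:1]=[CH:8]COC` is allyl methyl ether. C1 is its methylene end, with two hydrogens, while C8 bears one hydrogen and a methoxymethyl group. As drawn, the unsubstituted carbon C6 of the nitrone is joined to the substituted carbon C8 of the alkene, and the nitrone oxygen O3 is joined to the methylene end C1. The two new bonds close the saturated five-membered isoxazolidine ring of `C=CC[N:4]1[CH2:6][C@@H:8](COC)[CH2:1][O:3]1`, which runs through N4, C6, C8, C1 and O3. The formal charges are gone: N4 is a neutral nitrogen that keeps its allyl group, and O3 now bears C1 as well as N4. C8 has become a stereocentre, with the methoxymethyl group as its substituent and the configuration as drawn. Barriers from the separated molecules, in electronic energy, in the gas phase, on geometries optimised at B3LYP-D3(BJ)/def2-SVP. This step's barrier is 6.3 kcal/mol at B3LYP-D3(BJ)/def2-SVP and 11.2 kcal/mol at ωB97M-V/def2-TZVP: it moves by +4.9 kcal/mol. The 299 steps of its class computed alike show +5.3 kcal/mol in the median for that change, eight of ten between +4.1 kcal/mol and +6.8 kcal/mol: this step lies inside that span. For a next step of this class computed alike: add the class's median to the barrier at B3LYP-D3(BJ)/def2-SVP and allow for 1.5 kcal/mol: so near the sum came to the barrier at ωB97M-V/def2-TZVP in eight of ten or more of these steps. Held against this step: the sum, 11.6 kcal/mol, lies 0.4 kcal/mol from the barrier at ωB97M-V/def2-TZVP, 11.2 kcal/mol: inside the allowance.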